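Bonds to make and break in `CC(C)([C:5](O)=[O:7])[CH:4]([NH2:3])[CH2:6]C>>[H]/[N:3]=[CH:4]/C(C)(C)[C:5](O)([OH:7])[CH2:6]C`: C6-C5 forms, O7-H3 forms, C4-C6 breaks, N3-H3 breaks. What changes in this step is this: a carbon-carbon bond forms, a hydrogen-oxygen bond forms, a carbon-carbon bond breaks, a hydrogen-nitrogen bond breaks, a carbon-nitrogen single bond becomes a double bond and a carbon-oxygen double bond becomes a single bond; the class of this step holds steps that start from one molecule, taken from a public data set and computed anew, that share one pattern of such changes with it. The sorting looks at the changing bonds and at which of them share an atom, at nothing beyond in the molecule; the members hold up to 10 non-hydrogen atoms. Note to self, get the skeleton straight. The reactant, `C[CH2:6][CH:4]([NH2:3])C(C)(C)[C:5](=[O:7])O`, is an amino acid with a five-carbon chain. C5 is the carboxyl carbon: it carries a hydroxyl group, the doubly bonded O7, and a quaternary carbon with two methyl groups. That quaternary carbon is also bonded to C4, and it is the one atom linking C4 and C5, which share no direct bond in the reactant. C4 is a methine carbon carrying the amino group, whose nitrogen is N3, and the ethyl group, attached through its methylene end, C6. H3 is one of the two hydrogens on N3. So N3 sits on C4, O7 sits on C5, and the quaternary carbon stands between those two carbons. Alongside the four bonds above, C4-N3 rises to a double bond and C5-O7 drops to a single bond. At the saddle point the reacting atoms form a ring of six atoms: H3, N3, C4, C6, C5 and O7. The product, `[H]/[N:3]=[CH:4]/C(C)(C)[C:5](O)([OH:7])[CH2:6]C`, is a geminal diol with an imine end: C5 now bears two hydroxyl groups, the ethyl group and the quaternary carbon, C4 bears one hydrogen and the double bond to N3, and N3 bears one hydrogen. B3LYP-D3(BJ)/def2-SVP, gas phase, for energies, geometries and harmonic frequencies alike; in this class one molecule passes through the saddle point, and both barriers count from the minimum at the reactant end of the path. Vibrations keep half a quantum each even at absolute zero: the zero-point energy; its change on the way to the saddle point goes into the barrier. This step has an electronic barrier of 71.4 kcal/mol; with zero-point energy it stands at 67.3 kcal/mol: a correction of -4.1 kcal/mol. 53 steps of the class are counted: their median correction is -3.3 kcal/mol, and four of five run from -4.6 kcal/mol to -1.9 kcal/mol; this step's correction lies inside that range. On a further step of the class take 3.3 kcal/mol off the electronic barrier and keep a margin of 1.4 kcal/mol: that held in at least four of five counted steps. Applied here the rule yields 68.1 kcal/mol, the calculation 67.3 kcal/mol; that leaves 0.8 kcal/mol, which is inside the margin.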